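The trimethylsilyl member is `C[Si](C)(C)[N:5]=[N+:4]=[N-:3].N#C[C:9](C#N)=[CH2:6]>>C[Si](C)(C)[N:5]1[N:4]=[N:3][C:9](C#N)(C#N)[CH2:6]1`, and the 3-chlorophenyl member is `Clc1cccc([N:5]=[N+:4]=[N-:3])c1.N#C[C:9](C#N)=[CH2:6]>>N#C[C:9]1(C#N)[N:3]=[N:4][N:5](c2cccc(Cl)c2)[CH2:6]1`. Read from left to right, both reactions drawn here are of one class: each is a 1,3-dipolar cycloaddition of an azide to an alkene.

What stays the same in both reactions is the alkene, `[CH2:6]=[C:9](C#N)C#N`: C6 is its methylene end, C9 carries two cyano groups, and a double bond joins C6 to C9. The azide chain has the same form in both members: three nitrogen atoms in a row, with N5 bearing the substituent, N4 in the middle with a formal positive charge, and N3 at the free end with a formal negative charge. Two bonds form in each reaction, N5-C6 and N3-C9, and these join the two ends of the azide chain to the two alkene carbons. No bond breaks outright: C6-C9 drops to a single bond, N5-N4 drops to a single bond, and a double bond joins N4 and N3 in the product. The one group that is changed sits on N5, an atom that gains a bond. In the trimethylsilyl member, `C[Si](C)(C)[N:5]=[N+:4]=[N-:3]`, N5 is bonded to a silicon atom that carries three methyl groups. In the 3-chlorophenyl member, `[N-:3]=[N+:4]=[N:5]c1cccc(Cl)c1`, N5 is bonded to a carbon atom of a benzene ring, and a chlorine atom stands meta to that carbon. The products are `C[Si](C)(C)[N:5]1[CH2:6][C:9](C#N)(C#N)[N:3]=[N:4]1` and `N#C[C:9]1(C#N)[CH2:6][N:5](c2cccc(Cl)c2)[N:4]=[N:3]1`. Each is a five-membered ring of three nitrogen atoms and two carbon atoms. In each ring, N5 carries the changed group, C6 is a methylene carbon, and C9 carries both cyano groups.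

Either member's barrier starts from the separated molecules; a gap is called only where it is larger than 1.0 kcal/mol; one set of geometries, from the gas phase, serves both media; the kind of energy and the level stay the same throughout: electronic energy, at B3LYP-D3(BJ)/def2-SVP. In the gas phase one finds a barrier of 10.3 kcal/mol for the trimethylsilyl member and of 11.2 kcal/mol for the 3-chlorophenyl member; with 0.9 kcal/mol between the two, the barriers are too close to call. In a conductor-like polarizable continuum model of toluene the calculation gives 8.6 kcal/mol for the trimethylsilyl member and 10.1 kcal/mol for the 3-chlorophenyl member: the two lie 1.5 kcal/mol apart, and the trimethylsilyl member has the lower barrier. The change from the gas phase to the conductor-like model of toluene moves the trimethylsilyl member's barrier by -1.7 kcal/mol and the 3-chlorophenyl member's by -1.1 kcal/mol; the 3-chlorophenyl member's barrier less the trimethylsilyl member's makes a gap of +0.9 kcal/mol before the change and of +1.5 kcal/mol after, a move of 0.6 kcal/mol. Among 490 counted pairs that 505 reactions of the class form, the median size of a barrier's move is 0.8 kcal/mol, that of a gap's move 0.3 kcal/mol; 0.6 kcal/mol or less is the move of eight gaps in ten; where the gap is called in the gas phase, in 278 pairs, the order holds in the conductor-like model of toluene in 253, turns in none and is too close to call in 25; this pair is one of those counted. Where a further pair of the class comes in, carry the gap over from the gas phase to the conductor-like model of toluene unchanged and allow 0.6 kcal/mol, which covers eight cases of ten; against a gap's 0.3 kcal/mol, a barrier's own median move is 0.8 kcal/mol: twice as much or more; what is counted is what the change of medium does to a pair's gap, not the error of the continuum model. This pair's own move of the gap, 0.6 kcal/mol, lies within the 0.6 kcal/mol that covers eight cases of ten; too close to call in the gas phase, the pair's order is called in the conductor-like model of toluene: the trimethylsilyl member has the lower barrier.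

How often such an estimate holds was counted on some computed cases of the class; for further cases it may hold less often.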